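`Fc1c(F)c(F)c([S@:4](=[O:1])[S:5][CH:6]2CCCC2)c(F)c1F`

Start with what the drawing gives you. S4 carries O1 as a double bond, a pentafluorophenyl ring and S5. S5 leads on to C6, a carbon of a cyclopentyl ring, and C6 carries H6. Now read the step:

`Fc1c(F)c(F)c([S@:4](=[O:1])[S:5][CH:6]2CCCC2)c(F)c1F>>Fc1c(F)c(F)c([S:4][OH:1])c(F)c1F.C1CC[C:6](=[S:5])C1`

The step drawn here, read from left to right, is a syn elimination of a thiosulfinate over five centres, giving a thiocarbonyl compound and a sulfenic acid.

What has to change? H6-O1 forms, H6-C6 breaks and S5-S4 breaks. C6-S5 rises to a double bond, and S4-O1 drops to a single bond. At the saddle point, the reacting atoms form a ring of five atoms. You find that saddle point and the minima on both sides optimised at B3LYP-D3(BJ)/def2-SVP, and every other level is a single point on those geometries. How high is the barrier, then, and how far does the number differ from level to level?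

The setting, unless another is named: electronic energy, B3LYP-D3(BJ)/def2-SVP, the gas phase, with a barrier measured from the reactant at its lowest located minimum. On that footing, the calculation gives a barrier of 14.3 kcal/mol in electronic energy above the reactant at its lowest located minimum at B3LYP-D3(BJ)/def2-SVP in the gas phase. Now take the single points in turn. The first one you meet is a barrier of 13.1 kcal/mol in electronic energy above the reactant at its lowest located minimum at B3LYP/def2-SVP//B3LYP-D3(BJ)/def2-SVP in the gas phase. Change the name of the functional and you have a barrier of 15.2 kcal/mol in electronic energy above the reactant at its lowest located minimum at PBE0-D3(BJ)/def2-SVP//B3LYP-D3(BJ)/def2-SVP in the gas phase. Change the basis set as well and you reach a barrier of 23.7 kcal/mol in electronic energy above the reactant at its lowest located minimum at PBE0-D3(BJ)/def2-TZVP//B3LYP-D3(BJ)/def2-SVP in the gas phase. What do the remaining two levels give? One has a barrier of 27.0 kcal/mol in electronic energy above the reactant at its lowest located minimum at ωB97M-V/def2-TZVP//B3LYP-D3(BJ)/def2-SVP in the gas phase, and the other has a barrier of 26.9 kcal/mol in electronic energy above the reactant at its lowest located minimum at ωB97X-D/def2-TZVP//B3LYP-D3(BJ)/def2-SVP in the gas phase.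

And the two sides of the reaction? The geometry's own level gives a reaction energy of 4.6 kcal/mol in electronic energy between the separate, relaxed molecules of the two sides at B3LYP-D3(BJ)/def2-SVP in the gas phase. The single points, in the same order, start with a reaction energy of -4.5 kcal/mol in electronic energy between the separate, relaxed molecules of the two sides at B3LYP/def2-SVP//B3LYP-D3(BJ)/def2-SVP in the gas phase. Next stands a reaction energy of 6.8 kcal/mol in electronic energy between the separate, relaxed molecules of the two sides at PBE0-D3(BJ)/def2-SVP//B3LYP-D3(BJ)/def2-SVP in the gas phase, and then a reaction energy of 14.6 kcal/mol in electronic energy between the separate, relaxed molecules of the two sides at PBE0-D3(BJ)/def2-TZVP//B3LYP-D3(BJ)/def2-SVP in the gas phase. The last two are a reaction energy of 9.3 kcal/mol in electronic energy between the separate, relaxed molecules of the two sides at ωB97M-V/def2-TZVP//B3LYP-D3(BJ)/def2-SVP in the gas phase and a reaction energy of 9.2 kcal/mol in electronic energy between the separate, relaxed molecules of the two sides at ωB97X-D/def2-TZVP//B3LYP-D3(BJ)/def2-SVP in the gas phase.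

Now set each barrier against the geometry's own level, and keep the same order. Going from B3LYP-D3(BJ)/def2-SVP to B3LYP/def2-SVP//B3LYP-D3(BJ)/def2-SVP, in electronic energy in the gas phase, lowers the barrier, counted from the reactant at its lowest located minimum, by 1.2 kcal/mol. For the next level, going from B3LYP-D3(BJ)/def2-SVP to PBE0-D3(BJ)/def2-SVP//B3LYP-D3(BJ)/def2-SVP, in electronic energy in the gas phase, moves the barrier, counted from the reactant at its lowest located minimum, by 0.9 kcal/mol: the two values count as about the same. Now the change of basis set: going from B3LYP-D3(BJ)/def2-SVP to PBE0-D3(BJ)/def2-TZVP//B3LYP-D3(BJ)/def2-SVP, in electronic energy in the gas phase, raises the barrier, counted from the reactant at its lowest located minimum, by 9.4 kcal/mol. What of the last two? Going from B3LYP-D3(BJ)/def2-SVP to ωB97M-V/def2-TZVP//B3LYP-D3(BJ)/def2-SVP, in electronic energy in the gas phase, raises the barrier, counted from the reactant at its lowest located minimum, by 12.7 kcal/mol. Finally, going from B3LYP-D3(BJ)/def2-SVP to ωB97X-D/def2-TZVP//B3LYP-D3(BJ)/def2-SVP, in electronic energy in the gas phase, raises the barrier, counted from the reactant at its lowest located minimum, by 12.6 kcal/mol.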